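Bonds to make in `Clc1ccc(/[CH:8]=[S+:5]/[O-:6])cc1.C[C:4]#[C:1]CO>>C[C:4]1=[C:1](CO)[O:6][S:5][C@@H:8]1c1ccc(Cl)cc1`: C8-C4 and O6-C1. Bonds to break outright: none, as drawn.

The step drawn here, read from left to right, is a 1,3-dipolar cycloaddition of a sulfine (a thiocarbonyl oxide) to an alkyne.

Left partner, the sulfine `[O-:6]/[S+:5]=[CH:8]/c1ccc(Cl)cc1`: C8 carries one hydrogen and the chlorophenyl ring, and it is double-bonded to S5, which in turn carries O6. Formal charges as drawn: plus on S5, minus on O6. Right partner, the alkyne `C[C:4]#[C:1]CO`: C4 and C1 are the two ends of the triple bond, C4 with a methyl group and C1 with a hydroxymethyl group. So the sulfine brings C8, S5 and O6 as a three-atom unit, and the alkyne brings C4 and C1 as a two-atom unit. Note the connectivity as drawn: C8 goes to the methyl-bearing C4, O6 to the hydroxymethyl-bearing C1.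

Product side, `C[C:4]1=[C:1](CO)[O:6][S:5][C@@H:8]1c1ccc(Cl)cc1`: walk around the new ring from C4 to C1, on to O6, S5 and C8, and back to C4. C8-S5 drops to a single bond. C4-C1 goes from triple to double, still holding the methyl and hydroxymethyl groups at its two ends. O6-S5 is drawn single on both sides, and the formal charges are gone. The chlorophenyl ring stays on C8, which now has four different groups on it, and the drawing fixes its configuration.

Reminder to self before any numbers: unless something else is named, an energy here is an electronic energy at B3LYP-D3(BJ)/def2-SVP in the gas phase, and a barrier is counted from the complex of the two partners. Same for the bonds: charges are IAO charges and bond orders are Wiberg bond orders in the IAO basis.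

The bonds to look at now are C8-C4 and O6-C1. 2% into the stretch of the path in which the bonds change, the electronic energy at B3LYP-D3(BJ)/def2-SVP in the gas phase stands at 9.1 kcal/mol above the complex of the two partners; C8-C4 is 2.61 Å long (bond order 0.07), O6-C1 is 2.61 Å long (0.05).

Where does the transition state lie? The transition state lies at 37% of the stretch of the path in which the bonds change.

How high is it? The climb comes out as a barrier of 18.0 kcal/mol in electronic energy above the complex of the two partners at B3LYP-D3(BJ)/def2-SVP in the gas phase. Beside that barrier stands a barrier of 24.4 kcal/mol in electronic energy above the complex of the two partners at ωB97M-V/def2-TZVP//B3LYP-D3(BJ)/def2-SVP in the gas phase.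

And how far have the two forming bonds come there, going by bond order? The two forming bonds have made 31% of their change in bond order at the transition state, on average: by that measure (under 40% early, over 60% late) it is early; where it lies on the way, in per cent of the stretch, is another measure.

The path runs in one stage.

Then on to C8-C4 and O6-C1 once more. 49% into the stretch of the path in which the bonds change, the electronic energy at B3LYP-D3(BJ)/def2-SVP in the gas phase stands at 15.4 kcal/mol above the complex of the two partners; C8-C4 is 1.96 Å long (bond order 0.59), O6-C1 is 2.12 Å long (0.40).

At 49% of that stretch the path is not yet at its end: the energy there lies 63.2 kcal/mol above the minimum at the product end of the path. The step as a whole has a -47.8 kcal/mol reaction energy in electronic energy between the minima at the two ends of the path at B3LYP-D3(BJ)/def2-SVP in the gas phase. The def2-SVP basis is too small for the bonds of oxidised sulfur. With the geometries unchanged, a better level, ωB97M-V/def2-TZVP, gives this step a reaction energy of -43.8 kcal/mol.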